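I start at a fork. The same two molecules enter both paths: `C/[N+:8]([O-:3])=[CH:1]/c1ccc(F)cc1` and `FC(F)[C:4]#[CH:6]`. I read the charged molecule now. C1 carries the fluorophenyl group and a hydrogen and is double-bonded to N8. N8 carries a methyl group and O3. N8 has the positive formal charge and O3 the negative one. Then the partner. C4 and C6 are joined by a triple bond. C4 carries the difluoromethyl group and C6 carries a hydrogen.

C1 and O3 are the two ends of a chain of three atoms, and C4 and C6 are the two ends of the triple bond. Each end of the chain has to bond to one end of the triple bond, and a ring of five atoms closes. That part is common to both paths. What differs is which carbon goes to which end.

I write out one path: `C/[N+:8]([O-:3])=[CH:1]/c1ccc(F)cc1.FC(F)[C:4]#[CH:6]>>C[N:8]1[O:3][C:4](C(F)F)=[CH:6][C@@H:1]1c1ccc(F)cc1`. This is the substituted carbon at oxygen path. C1-C6 forms and O3-C4 forms. Going round the product ring I meet N8, O3, C4, C6, C1 and then N8 again. The carbon with the difluoromethyl group is bonded to oxygen here.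

Now the rival: `C/[N+:8]([O-:3])=[CH:1]/c1ccc(F)cc1.FC(F)[C:4]#[CH:6]>>C[N:8]1[O:3][CH:6]=[C:4](C(F)F)[C@H:1]1c1ccc(F)cc1`. This is the substituted carbon at carbon path. C1-C4 forms and O3-C6 forms. The ring now runs N8, O3, C6, C4, C1. The hydrogen-bearing carbon is bonded to oxygen, and the carbon with the difluoromethyl group is bonded to C1.

Some changes are shared. C1-N8 drops to a single bond in both products. The link between C4 and C6 is drawn double in both products. The formal charges on N8 and O3 are gone from both.

That leaves me with open questions. What do the two transition states look like? How high is each barrier? Which path has the lower one? What separates the two saddle points? And how do the two products compare?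

I take the substituted carbon at oxygen path. Its reacting atoms form a ring of five atoms at the transition state. C1 meets C6 on one side of that ring, and O3 meets C4 on the other. The optimised structure has C1-C6 at 2.19 Å and O3-C4 at 2.05 Å at the transition state of the substituted carbon at oxygen path.

I move to the rival path and ask for the same two distances. Its reacting atoms also form a ring of five atoms, with different partners. The saddle point there shows C1-C4 at 2.25 Å and O3-C6 at 2.00 Å at the transition state of the substituted carbon at carbon path.

Now the heights. I settle the convention here: unless the sentence names something else, read every energy as electronic energy at ωB97M-V/def2-TZVP on geometries from B3LYP-D3(BJ)/def2-SVP in the gas phase and every barrier as measured from the separated molecules. With both saddle points in hand, I set their barriers side by side: from the substituted carbon at carbon path to the substituted carbon at oxygen path the barrier in electronic energy above the separated molecules at ωB97M-V/def2-TZVP//B3LYP-D3(BJ)/def2-SVP in the gas phase goes up by 1.3 kcal/mol, from 10.4 kcal/mol to 11.7 kcal/mol. I commit to the verdict from these two values: the substituted carbon at carbon path is favoured over the substituted carbon at oxygen path, of the paths computed.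

Next I go back inside the saddle points, and I need a scale for the bonds: bond orders are Wiberg bond orders in the IAO basis, at B3LYP-D3(BJ)/def2-SVP. Where on each path does the saddle point stand? The transition state is early in both paths. How much have the two forming bonds done on each path, and how evenly? The two paths are about the same in the mean share of their change in bond order that the two forming bonds have made and the synchronicity, all at the transition state. Then I look inside the substituted carbon at carbon path alone. Which of its new bonds has come further? At the transition state of the substituted carbon at carbon path, O3-C6 and C1-C4 are about equally far along.

I turn to the far side of the fork. The two products have the same atoms in the same kind of ring, and they differ in the neighbours of C4. The reaction energy in electronic energy between the separate, relaxed molecules of the two sides at ωB97M-V/def2-TZVP//B3LYP-D3(BJ)/def2-SVP in the gas phase on the substituted carbon at oxygen path, -49.4 kcal/mol, is higher than that on the substituted carbon at carbon path, -52.1 kcal/mol.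

I still have a second pair of barriers to set side by side. The barrier in electronic energy above the separated molecules at B3LYP-D3(BJ)/def2-SVP in the gas phase on the substituted carbon at oxygen path, 7.8 kcal/mol, is higher than that on the substituted carbon at carbon path, 5.8 kcal/mol.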